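`Fc1ccc([C:9]#[N+:7][O-:2])cc1.FC(F)(F)[C:3]#[CH:8]>>Fc1ccc(-[c:9]2[n:7][o:2][cH:8][c:3]2C(F)(F)F)cc1`

`Fc1ccc([C:9]#[N+:7][O-:2])cc1.C[C:3]#[CH:8]>>C[c:3]1[c:9](-c2ccc(F)cc2)[n:7][o:2][cH:8]1`

The two reactions shown share their class: either one, taken from left to right as drawn, is a 1,3-dipolar cycloaddition of a nitrile oxide to an alkyne.

A single group separates the two reactions: C3 carries a trifluoromethyl group in the trifluoromethyl member and a methyl group in the methyl member. The left-hand side of each reaction holds two separate molecules. One of them is common to both members, `Fc1ccc([C:9]#[N+:7][O-:2])cc1`: a para-fluorophenyl ring attached at C9, with C9 triple-bonded to N7, N7 singly bonded to O2, a formal positive charge on N7 and a formal negative charge on O2. The other is an alkyne with the triple bond C3-C8, `FC(F)(F)[C:3]#[CH:8]` in the trifluoromethyl member and `C[C:3]#[CH:8]` in the methyl member; C8 is its terminal carbon and bears a hydrogen. The right-hand side of each reaction is one molecule, `Fc1ccc(-[c:9]2[n:7][o:2][cH:8][c:3]2C(F)(F)F)cc1` in the trifluoromethyl member and `C[c:3]1[c:9](-c2ccc(F)cc2)[n:7][o:2][cH:8]1` in the methyl member, built on a ring of five atoms in the sequence C9, N7, O2, C8, C3. The new bonds are C9-C3 and O2-C8, and they close that ring. The triple bonds C9-N7 and C3-C8 are absent on the right-hand side, where each of these atom pairs is joined as a ring bond, and the formal charges on N7 and O2 are absent too. The changed group stands on C3 on both sides, directly on an atom whose bonds change: on the left-hand side on the internal alkyne carbon, on the right-hand side on the ring carbon between C9 and C8.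

Only the level changes; the reaction energies stay electronic and in the gas phase; the same structures, those optimised at B3LYP-D3(BJ)/def2-SVP, are used at both levels; lower means more negative or less positive, and a lower member is named only where the two differ by more than 1.0 kcal/mol; for both members the reaction energy is taken between the separate, relaxed molecules of the two sides, right-hand side less left-hand side. At B3LYP-D3(BJ)/def2-SVP the reaction energy of the trifluoromethyl member is -86.0 kcal/mol and that of the methyl member -78.0 kcal/mol: the trifluoromethyl member is lower in reaction energy by 8.0 kcal/mol. The reaction energies at B3LYP-D3(BJ)/def2-TZVP are -78.7 kcal/mol (the trifluoromethyl member) and -72.1 kcal/mol (the methyl member); the difference comes to 6.6 kcal/mol, and the lower value belongs to the trifluoromethyl member. Subtracting the trifluoromethyl member's reaction energy from the methyl member's gives the energy of a formal exchange: the methyl member's reaction forwards, the trifluoromethyl member's backwards. Between B3LYP-D3(BJ)/def2-SVP and B3LYP-D3(BJ)/def2-TZVP the shifts in reaction energy are +7.3 kcal/mol for the trifluoromethyl member, +5.9 kcal/mol for the methyl member; the difference was +8.0 kcal/mol and becomes +6.6 kcal/mol: a change of 1.4 kcal/mol. From 172 reactions of this class 245 pairs were formed and counted: the median sizes are 6.1 kcal/mol for the shift of a reaction energy and 0.4 kcal/mol for the change of a difference; in eight pairs out of ten the change stays at 0.9 kcal/mol or less; 156 pairs can be ranked at B3LYP-D3(BJ)/def2-SVP, and at B3LYP-D3(BJ)/def2-TZVP the ranking is unchanged in 144, reversed in none and lost, as too close, in 12; the pairs counted for the class include this pair. For a pair of the class that was not counted, take the difference at B3LYP-D3(BJ)/def2-TZVP to be its value at B3LYP-D3(BJ)/def2-SVP: within 0.9 kcal/mol of that value eight times out of ten; the ranking is kept in 144 of 156 ranked pairs; one reaction energy alone shifts by 6.1 kcal/mol in the median, at least double the 0.4 kcal/mol of a difference; the accuracy of either level is not what these counts test. In this pair the difference changes by 1.4 kcal/mol, outside the rule's 0.9 kcal/mol; at B3LYP-D3(BJ)/def2-SVP as at B3LYP-D3(BJ)/def2-TZVP, the lower reaction energy belongs to the trifluoromethyl member.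

How often such an estimate holds was counted on some computed cases of the class; for further cases it may hold less often.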